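Before any energy is quoted, it pays to ask what the drawn structures alone say. In `F[C:7](=[CH2:3])[CH:9]=[O:6]` the methylene end C3 is double-bonded to C7, C7 carries a fluorine atom, and C7 is joined to the aldehyde carbon C9, whose oxygen is O6. In `CCO[CH:4]=[CH2:5]` the ethoxy group sits on C4, and C5 is an unsubstituted methylene end. The product `CCO[C@@H:4]1[CH2:3][C:7](F)=[CH:9][O:6][CH2:5]1` is a six-membered ring holding one oxygen atom, with the ethoxy group still on C4 and the fluorine still on C7.

Which bonds must change to get there? C3-C4 forms and O6-C5 forms. C3-C7 drops to a single bond, C9-O6 drops to a single bond, and C4-C5 drops to a single bond. C7-C9 rises to a double bond. At the saddle point the reacting atoms form a ring of six atoms, and its shape is endo. That saddle point, like the minima on both sides of it, was optimised at B3LYP-D3(BJ)/def2-SVP in the gas phase; every other level named below is a single point on those structures.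

A sceptic now has to know what a quoted energy refers to. Here energies are given in electronic energy at B3LYP-D3(BJ)/def2-SVP in the gas phase, unless something else is named, and a barrier is counted from the separated molecules.

How high is the barrier at the level of the optimisation itself? The answer is a barrier of 24.8 kcal/mol in electronic energy above the separated molecules at B3LYP-D3(BJ)/def2-SVP in the gas phase. What does the other basis set with the same functional say? It yields a barrier of 23.8 kcal/mol in electronic energy above the separated molecules at B3LYP-D3(BJ)/6-31G(d)//B3LYP-D3(BJ)/def2-SVP in the gas phase. And the next functional by name? There the single points give a barrier of 26.1 kcal/mol in electronic energy above the separated molecules at PBE0-D3(BJ)/def2-TZVP//B3LYP-D3(BJ)/def2-SVP in the gas phase. Two levels remain. One of them returns a barrier of 29.4 kcal/mol in electronic energy above the separated molecules at ωB97X-D/def2-SVP//B3LYP-D3(BJ)/def2-SVP in the gas phase. The other returns a barrier of 33.1 kcal/mol in electronic energy above the separated molecules at ωB97X-D/def2-TZVP//B3LYP-D3(BJ)/def2-SVP in the gas phase.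

How does the product side stand against the reactants? The optimisation level finds a -25.3 kcal/mol reaction energy in electronic energy between the separate, relaxed molecules of the two sides at B3LYP-D3(BJ)/def2-SVP in the gas phase. Its partner in the other basis set has a -25.5 kcal/mol reaction energy in electronic energy between the separate, relaxed molecules of the two sides at B3LYP-D3(BJ)/6-31G(d)//B3LYP-D3(BJ)/def2-SVP in the gas phase. Next comes a -29.2 kcal/mol reaction energy in electronic energy between the separate, relaxed molecules of the two sides at PBE0-D3(BJ)/def2-TZVP//B3LYP-D3(BJ)/def2-SVP in the gas phase. Then come a -30.2 kcal/mol reaction energy in electronic energy between the separate, relaxed molecules of the two sides at ωB97X-D/def2-SVP//B3LYP-D3(BJ)/def2-SVP in the gas phase and a -24.5 kcal/mol reaction energy in electronic energy between the separate, relaxed molecules of the two sides at ωB97X-D/def2-TZVP//B3LYP-D3(BJ)/def2-SVP in the gas phase.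

What remains to be known is the distance of each barrier from that of the optimisation level. In the same order of levels, going from B3LYP-D3(BJ)/def2-SVP to PBE0-D3(BJ)/def2-TZVP//B3LYP-D3(BJ)/def2-SVP, in electronic energy in the gas phase, raises the barrier, counted from the separated molecules, by 1.3 kcal/mol. Likewise, going from B3LYP-D3(BJ)/def2-SVP to ωB97X-D/def2-SVP//B3LYP-D3(BJ)/def2-SVP, in electronic energy in the gas phase, raises the barrier, counted from the separated molecules, by 4.6 kcal/mol. Finally, going from B3LYP-D3(BJ)/def2-SVP to ωB97X-D/def2-TZVP//B3LYP-D3(BJ)/def2-SVP, in electronic energy in the gas phase, raises the barrier, counted from the separated molecules, by 8.3 kcal/mol.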